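The bonds to be made and unmade all stand in the reaction as drawn: `COC(=O)[C:8](C#N)=[N+:2]=[N-:3].C[Se][CH:9]=[CH2:5]>>COC(=O)[C@@:8]1(C#N)[N:2]=[N:3][CH2:5][C@H:9]1[Se]C`. As drawn, from left to right, this step is a 1,3-dipolar cycloaddition of a diazo compound to an alkene. Two new bonds have to be made, C8-C9 and N3-C5, and no atom leaves either partner. C8-N2 drops to a single bond, and C9-C5 drops to a single bond.

The diazo compound `COC(=O)[C:8](C#N)=[N+:2]=[N-:3]` has its substituents on one carbon. C8 holds the methyl ester group, the cyano group and the double bond to N2, and it has no hydrogen. C8, N2 and N3 form a chain of three atoms joined by two double bonds as drawn. N2 carries the formal positive charge, and N3, the end of the chain, carries the formal negative charge.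

The alkene `[CH2:5]=[CH:9][Se]C` has two different ends. C9 bears one hydrogen and a selenium atom, and that selenium carries a methyl group. C5 is a methylene end with two hydrogens and no other substituent.

The pairing of the ends is fixed by the drawing: C8, the carbon with the ester and cyano groups, meets C9, the carbon with selenium, and N3 meets C5.

The product `COC(=O)[C@@:8]1(C#N)[N:2]=[N:3][CH2:5][C@H:9]1[Se]C` has a new ring closed through C8, N2, N3, C5 and C9. The formal charges are gone, and the ring holds a nitrogen-nitrogen double bond between N2 and N3. C8 now carries its ester and cyano groups beside its ring bonds, C9 bears selenium and one hydrogen, and C5 is a ring methylene bonded to N3. Both C8 and C9 are stereocentres as drawn.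

The geometries come from B3LYP-D3(BJ)/def2-SVP; the barriers, electronic energies in the gas phase, count from the separated molecules. The barrier of this step: 22.3 kcal/mol at M06-2X/def2-TZVP; 20.6 kcal/mol at ωB97M-V/def2-TZVP; the move, -1.7 kcal/mol. The class's own record, 633 steps computed alike: a median move of -1.5 kcal/mol, eight of ten from -2.0 kcal/mol to -0.9 kcal/mol: this step lies inside that span. In eight of ten or more of these steps the class's median, added to the barrier at M06-2X/def2-TZVP, gave the barrier at ωB97M-V/def2-TZVP to within 0.6 kcal/mol: on a next step of the class computed alike allow for that much. Tried on this step: 20.8 kcal/mol expected, 20.6 kcal/mol found at ωB97M-V/def2-TZVP: off by 0.2 kcal/mol, inside the allowance.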